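`Cc1ccc[n:8]c1.CC[C@H:5](C)[Cl:4]`

Start with what the drawing puts around the reacting atoms. N8 is a ring nitrogen with two ring carbons as neighbours, and the methyl group sits on a ring carbon one atom removed from it. C5 carries a hydrogen, a methyl group, an ethyl group and Cl4.

The reaction as drawn is `Cc1ccc[n:8]c1.CC[C@H:5](C)[Cl:4]>>CC[C@@H:5](C)[n+:8]1cccc(C)c1.[Cl-:4]`. The step drawn here, read from left to right, is a Menshutkin-type alkylation of an azine at nitrogen by an alkyl halide. N8-C5 forms and C5-Cl4 breaks. The chlorine leaves as chloride, and N8 carries a positive formal charge on the right-hand side.

The forecaster reasoned that N8 would attack C5 from the side opposite Cl4 and that C5-Cl4 would break as N8-C5 formed. It expected a secondary carbon such as C5 to react more slowly than a primary one. The forecaster judged the ring nitrogen a moderate nucleophile and chloride a decent leaving group. It reasoned that the medium should stabilise the separating charges and that the cost of reorganising the bonds would remain. The forecaster inferred a figure for the barrier from these points.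

The forecaster reasoned that the two bond changes would be coupled in a single passage over one transition state. It expected that transition state to be central. The forecaster pictured C5-Cl4 stretched and N8-C5 partly formed at that point. It assumed that neither bond would change earlier and that the two would move together.

Bond orders are Wiberg bond orders in the IAO basis. What follows is electronic energy at B3LYP-D3(BJ)/ma-def2-SVP (with p functions on hydrogen) in a conductor-like polarizable continuum model of acetonitrile wherever nothing else is named, with each barrier counted from the complex of the two partners; the geometries were optimised in that medium too. In the calculation, the bonds to watch are N8-C5 and C5-Cl4: at 3% of the stretch of the path in which the bonds change the electronic energy at B3LYP-D3(BJ)/ma-def2-SVP (with p functions on hydrogen) in a conductor-like polarizable continuum model of acetonitrile is 8.4 kcal/mol above the complex of the two partners, with N8-C5 at 2.76 Å (bond order 0.02), C5-Cl4 at 2.01 Å (0.81).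

Where does the transition state lie? The transition state comes at 40% of the stretch of the path in which the bonds change. The blind forecast that the transition state would be central holds: judged by how far the bond changes have come at the transition state, 41% on average (under 40% early, over 60% late), the transition state is central; the per cent of the stretch says where it lies on the way, which is another measure.

And how do N8-C5 and C5-Cl4 stand at that point? At 40% of the stretch of the path in which the bonds change the electronic energy at B3LYP-D3(BJ)/ma-def2-SVP (with p functions on hydrogen) in a conductor-like polarizable continuum model of acetonitrile is 16.6 kcal/mol above the complex of the two partners, with N8-C5 at 2.38 Å (bond order 0.21), C5-Cl4 at 2.47 Å (0.38).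

Do the two bonds change together or one after the other? The blind forecast that the two bonds would change together along the path does not hold: along the path C5-Cl4 changes before N8-C5. Bond by bond, C5-Cl4 is half changed at 34% of the stretch of the path in which the bonds change, and N8-C5 is half changed at 62% of that stretch. At the saddle point itself, C5-Cl4 is further along than N8-C5 at the transition state.

How high is the barrier? The calculation gives a barrier of 23.5 kcal/mol in electronic energy above the complex of the two partners at ωB97M-V/def2-TZVP//B3LYP-D3(BJ)/ma-def2-SVP (with p functions on hydrogen) in a conductor-like polarizable continuum model of acetonitrile. The path's own profile has a barrier of 16.6 kcal/mol in electronic energy above the complex of the two partners at B3LYP-D3(BJ)/ma-def2-SVP (with p functions on hydrogen) in a conductor-like polarizable continuum model of acetonitrile. The blind forecast of 25.0 kcal/mol for the barrier in electronic energy above the complex of the two partners at B3LYP-D3(BJ)/ma-def2-SVP (with p functions on hydrogen) in a conductor-like polarizable continuum model of acetonitrile lies 8.4 kcal/mol over the calculated value.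

How many stages does the path take? The blind forecast that the path would run in one stage holds: the path runs in one stage.

Back to N8-C5 and C5-Cl4: at 99% of the stretch of the path in which the bonds change the electronic energy at B3LYP-D3(BJ)/ma-def2-SVP (with p functions on hydrogen) in a conductor-like polarizable continuum model of acetonitrile is 8.1 kcal/mol below the complex of the two partners, with N8-C5 at 1.68 Å (bond order 0.82), C5-Cl4 at 3.12 Å (0.02).

At 99% of that stretch the path is not yet at its end: the energy there lies 14.9 kcal/mol above the minimum at the product end of the path. The step has a -23.0 kcal/mol reaction energy in electronic energy between the minima at the two ends of the path at B3LYP-D3(BJ)/ma-def2-SVP (with p functions on hydrogen) in a conductor-like polarizable continuum model of acetonitrile. This step's reaction energy is better taken from ωB97M-V/def2-TZVP, which on the same geometries gives -15.9 kcal/mol.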